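Which bonds change in `[CH3:9][OH:3].C/[CH:8]=[N:6]/c1ccc(F)cc1>>[CH2:9]=[O:3].C[CH2:8][NH:6]c1ccc(F)cc1`, and how high is the barrier of this step? As drawn, from left to right, this step is an uncatalysed transfer of two hydrogens from an alcohol to an imine.

The bonds to make are H9-C8 and H3-N6, and the bonds to break are H9-C9 and O3-H3. H9 passes from carbon to carbon, from C9 to C8, and H3 passes from oxygen to nitrogen, from O3 to N6. In the same step C9-O3 rises to a double bond and C8-N6 drops to a single bond.

The alcohol is methanol, `[CH3:9][OH:3]`. Its C9 bears three hydrogens, H9 among them, and is joined to O3; its O3 bears H3 and nothing else besides C9. The imine, `C/[CH:8]=[N:6]/c1ccc(F)cc1`, takes up both hydrogens. Its C8 bears a methyl group and one hydrogen, and its N6 bears a benzene ring with a fluorine para to the ring carbon joined to N6. As drawn, the methyl group on C8 and the ring on N6 stand on opposite sides of the double bond, and N6 carries no hydrogen. Neither molecule carries a formal charge, and the drawn equation holds no third species.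

On the product side, formaldehyde, `[CH2:9]=[O:3]`, has its new double bond between C9 and O3, with two hydrogens on C9 and none on O3. The amine, `C[CH2:8][NH:6]c1ccc(F)cc1`, has two hydrogens and the methyl group on C8, which makes an ethyl group on N6, and N6 now bears the former H3 beside the ring.

Barriers from the separated molecules, in electronic energy, in the gas phase, on geometries optimised at B3LYP-D3(BJ)/def2-SVP. At B3LYP-D3(BJ)/def2-SVP this step's barrier is 18.5 kcal/mol, at ωB97M-V/def2-TZVP 29.7 kcal/mol: a move by +11.2 kcal/mol. Its class, 76 steps computed alike, has a median of +10.8 kcal/mol for that change, with eight of ten from +10.2 kcal/mol to +12.0 kcal/mol: this step lies inside that span. The barrier at B3LYP-D3(BJ)/def2-SVP with the class's median added came within 1.2 kcal/mol of the barrier at ωB97M-V/def2-TZVP in eight of ten or more of these steps: allow for as much on a next step of the class. This step's own sum, 29.3 kcal/mol, misses its barrier at ωB97M-V/def2-TZVP by 0.4 kcal/mol: within the allowance; with nothing added the two barriers lie 11.2 kcal/mol apart; this step is one of the 76 steps counted.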